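The groups on the reacting atoms can be read straight off the drawn reaction: `CC(=O)c1cccc(-[n:1]2[n:7][n:9][c:8](C)[n:6]2)c1>>CC(=O)c1cccc([N-:1][N+:6]#[C:8]C)c1.[N:7]#[N:9]`. The step drawn here, read from left to right, is a loss of dinitrogen from a 2,5-disubstituted tetrazole to a nitrile imine.

The reactant carries a five-membered ring of four nitrogens and one carbon. Going round it from N1, the ring atoms are N7, N9, C8 and N6, and N6 closes back onto N1. N1 bears the aryl group: a benzene ring joined to N1 through one ring carbon, with an acetyl group meta to that carbon. C8 bears a methyl group. N6, N7 and N9 bear no substituent. The two substituted ring atoms, N1 and C8, are therefore linked on one side through N6 alone and on the other through the pair N7 and N9.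

Two ring bonds break, C8-N9 and N1-N7. That cuts the pair N7 and N9 out of the ring as `[N:7]#[N:9]`, with N7-N9 drawn as a triple bond. No bond forms between atoms that were apart in the reactant, and the acetyl group, the methyl group and the benzene ring keep all their bonds as drawn.

The five-membered ring is gone from the other product, `C[C:8]#[N+:6][N-:1]c1cccc(C(C)=O)c1`, an open chain of N1, N6 and C8. C8-N6 is drawn as a triple bond, N6 now bears a formal positive charge, and N1 bears a formal negative charge next to the aryl group.

Barriers from the minimum at the reactant end of the path, in electronic energy, in the gas phase, on geometries optimised at B3LYP-D3(BJ)/def2-SVP. +1.3 kcal/mol: by so much this step's barrier moves from M06-2X/def2-TZVP, 44.3 kcal/mol, to ωB97M-V/def2-TZVP, 45.6 kcal/mol. Eight of ten of the 55 steps of its class computed alike show a move between +1.0 kcal/mol and +1.5 kcal/mol, with a median of +1.3 kcal/mol: this step lies inside that span. A next step of this class computed alike: its barrier at M06-2X/def2-TZVP plus the class's median, give or take 0.3 kcal/mol, is what to expect at ωB97M-V/def2-TZVP: it held in eight of ten or more of these steps. For this step the sum is 45.6 kcal/mol and the barrier at ωB97M-V/def2-TZVP 45.6 kcal/mol: 0.0 kcal/mol apart, within the allowance; without the median added the miss is 1.3 kcal/mol; this step is itself among the 55 steps counted.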